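Which groups sit at the reacting atoms of `[CH:2]#[N+:1][S-:9].c1ccc([C:8](c2ncco2)=[O:7])cc1>>c1ccc([C@@:8]2(c3ncco3)[CH:2]=[N:1][S:9][O:7]2)cc1`? C8 is the carbonyl carbon of the ketone `[O:7]=[C:8](c1ccccc1)c1ncco1`, with O7 as its oxygen, and it bears a phenyl ring and an oxazole ring. The oxazole ring is attached through its carbon between nitrogen and oxygen. C2 of the nitrile sulfide `[CH:2]#[N+:1][S-:9]` bears one hydrogen and stands at one end of a carbon-nitrogen triple bond. At the other end of this short chain is S9, which carries the negative formal charge, while N1 in the middle carries the positive one.

As drawn, from left to right, this step is a 1,3-dipolar cycloaddition of a nitrile sulfide to a carbonyl group.

This way round is one of two ways in which these two partners could add; calculation alone does not settle which way such partners take in an experiment.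

What stands on the product side? There is one molecule, `C1=NSO[C@]1(c1ccccc1)c1ncco1`, with a five-membered ring in which sulfur and oxygen are neighbours.

Which bonds are new? C2-C8 forms and joins the two carbon atoms. S9-O7 forms and joins the sulfur atom to the former carbonyl oxygen.

Which bonds are gone? As drawn, none is lost outright. C8-O7 drops to a single bond, and C2-N1 drops to a double bond, the one double bond of the new ring.

What has become of the reacting atoms? The drawing of the product has no formal charges at N1 or S9. C8 now carries four different groups and is a stereocentre, drawn as one enantiomer.

The two reaction energies told here are taken between the separate, relaxed molecules of the two sides, as the product side's energy less the reactant side's; the class is one in which two molecules become one; everything here is at B3LYP-D3(BJ)/def2-SVP in the gas phase, the geometries and harmonic frequencies too.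

This step has an electronic reaction energy of -10.3 kcal/mol; with zero-point energy it stands at -7.3 kcal/mol: a correction of +3.0 kcal/mol.

The correction is a change in zero-point energy, the energy that every vibration keeps even at absolute zero: where two molecules join, part of their translation and rotation turns into new vibrations, which add to the product side's zero-point energy.

Over 22,029 computed steps of every class in which two molecules become one (up to 28 non-hydrogen atoms), around a median of +4.5 kcal/mol, four in five of the corrections lie from +3.4 kcal/mol to +5.6 kcal/mol; for a similar step of a class not counted here: add 4.5 kcal/mol to its electronic reaction energy; margin 1.1 kcal/mol. That margin comes from the classes counted, most of them cycloadditions, and holds less often outside them.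

Within the class, over 63 counted steps, the correction has its median at +3.7 kcal/mol; +3.1 kcal/mol to +4.6 kcal/mol holds four of five; the step told here stands under that range.

The finer rule puts the reaction energy with zero-point energy of a further step of the class at its electronic reaction energy plus 3.7 kcal/mol, margin 0.9 kcal/mol, as far as that range reaches from the median; neither margin says how accurate a reaction energy is at this level: each measures the spread of the correction.

On this step the coarser rule gives -5.8 kcal/mol against -7.3 kcal/mol computed: 1.5 kcal/mol apart, outside the coarser rule's margin of 1.1 kcal/mol.

Worked with the class's median, -10.3 kcal/mol plus 3.7 kcal/mol comes to -6.6 kcal/mol, 0.7 kcal/mol from the computed -7.3 kcal/mol, inside the class's margin of 0.9 kcal/mol; the nearer estimate is the class's; since the class's margin is the longer side of the class's range, a step beyond the end nearer the median can still lie inside that margin. On the same geometries the more reliable ωB97M-V/def2-TZVP gives this step an electronic reaction energy of -23.7 kcal/mol.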